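A: Start with the drawing, `[H]/N=[C:5](\[N:6]=[N:2]\C)[O:4]C`. C5 carries an imine nitrogen with its hydrogen, the methoxy oxygen O4, and N6. N6 is doubly bonded to N2, and N2 bears a methyl group.

B: And the product, `C[N:2]([N:6]=[C:5]=N)[O:4]C`?

A: There O4 sits on N2 with its methyl group still attached, and C5 stands between two nitrogens with a double bond to each. So C5-O4 breaks and O4-N2 forms. N6-N2 drops to a single bond, and C5-N6 rises to a double bond. The reacting atoms C5, N6, N2 and O4 form a ring of four atoms at the transition state.

B: What would one expect from the drawing alone?

A: The forecaster reasoned that a four-membered cyclic arrangement should cost a good deal of energy. It thought that the lone pairs on oxygen and on the nitrogens would ease the shift somewhat. The forecaster argued that a carbon-oxygen bond is traded for a weaker nitrogen-oxygen bond, so the step should run uphill and the transition state should lie late.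

B: And the sequence of the two bonds?

A: The forecaster pictured the carbon-oxygen bond stretching first, with the oxygen expected to reach the far nitrogen only near the end. It reasoned that such a path would behave as two stages, cleavage and then closure.

B: Then conventions, before any number.

A: For the energies, the level is B3LYP-D3(BJ)/def2-SVP in the gas phase and the energies are given in electronic energy, unless something else is named; a barrier is counted from the minimum at the reactant end of the path. For the bonds, by bond order is meant the Wiberg bond order in the IAO basis, by charge the IAO charge.

B: Take a point near the reactant end. Where does O4 stand between its two partners?

A: The calculation gives this much: 25% into the stretch of the path in which the bonds change, the electronic energy at B3LYP-D3(BJ)/def2-SVP in the gas phase stands at 52.0 kcal/mol above the minimum at the reactant end of the path; O4-N2 is 2.10 Å long (bond order 0.08), C5-O4 is 1.41 Å long (0.95).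

B: Next I would look for the top of the path. Where is it?

A: In the calculation, the transition state lies at 63% of the stretch of the path in which the bonds change. On the position, the blind forecast that the transition state would be late does not hold: judged by how far the bond changes have come, the transition state is central.

B: How high is it?

A: The calculation gives a 74.6 kcal/mol barrier in electronic energy above the minimum at the reactant end of the path at B3LYP-D3(BJ)/def2-SVP in the gas phase. Single-point energies on the same geometries give a 77.3 kcal/mol barrier in electronic energy above the minimum at the reactant end of the path at ωB97M-V/def2-TZVP//B3LYP-D3(BJ)/def2-SVP in the gas phase.

B: Against the estimate?

A: On the height, the blind forecast of 40.0 kcal/mol for the barrier in electronic energy above the minimum at the reactant end of the path at B3LYP-D3(BJ)/def2-SVP in the gas phase came out 34.6 kcal/mol too low.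

B: Now the two bonds themselves. Where does each pass its midpoint?

A: According to the calculation, O4-N2 reaches half of its change at 54% of the stretch of the path in which the bonds change, and C5-O4 reaches half of its change at 64% of that stretch.

B: Does that fix a sequence?

A: On the sequence, the blind forecast that C5-O4 would change before O4-N2 along the path has the numbers leaning against it: they put O4-N2 ahead, though not by enough on every measure for a firm call.

B: And the shape of the path as a whole?

A: On that, the forecast that the path would run in two stages does not hold: the path has a single stage.

B: Finish at the product end. What do O4 and its two partners look like there, and where is the energy?

A: The calculation gives the following for the end of the stretch: 99% into the stretch of the path in which the bonds change, the electronic energy at B3LYP-D3(BJ)/def2-SVP in the gas phase stands at 53.4 kcal/mol above the minimum at the reactant end of the path; O4-N2 is 1.49 Å long (bond order 0.91), C5-O4 is 2.09 Å long (0.09).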